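Which bonds have to be made and broken in `Cl[C:7]([CH:5]=[CH2:9])=[CH2:8].c1ccc([C:2](c2ccccc2)=[S:1])cc1>>Cl[C:7]1=[CH:5][CH2:9][C:2](c2ccccc2)(c2ccccc2)[S:1][CH2:8]1`? Two bonds form, C9-C2 and C8-S1, each joining an end of the diene to the carbon or the sulfur of the thiocarbonyl group. C2-S1 drops to a single bond. C9-C5 drops to a single bond. C7-C8 drops to a single bond as well, and C5-C7 rises to a double bond. The chlorine stays on C7, and the two phenyl rings stay on C2. The drawn product holds a six-membered ring with sulfur in it.

The step drawn here, read from left to right, is a hetero-Diels-Alder reaction of a diene with a thiocarbonyl compound.

That settles what changes. How high is the saddle point between the two ends of this path, and does that height come as one number or as several?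

The height needs a yardstick before it can be quoted. Energies are given in electronic energy at ωB97M-V/def2-TZVP//B3LYP-D3(BJ)/def2-SVP in the gas phase and a barrier is counted from the separated molecules, unless something else is named. The path to the saddle point meets a 16.3 kcal/mol barrier at ωB97M-V/def2-TZVP//B3LYP-D3(BJ)/def2-SVP in the gas phase, in electronic energy, above the separated molecules.

Does that figure stay put when the structures stay as they are and only the method for the energy changes? On the geometries optimised at B3LYP-D3(BJ)/def2-SVP, the saddle point's and those of the minima on both sides, the barrier in electronic energy above the separated molecules in the gas phase comes to 9.1 kcal/mol at B3LYP-D3(BJ)/def2-SVP, 24.4 kcal/mol at B3LYP/6-31G(d), 12.7 kcal/mol at B3LYP-D3(BJ)/def2-TZVP, 15.6 kcal/mol at M06-2X/def2-TZVP and 16.3 kcal/mol at ωB97M-V/def2-TZVP.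

How far does each of these lie from the value of the level that produced the geometries? Take the smallest basis of the series for a start: going from B3LYP-D3(BJ)/def2-SVP to B3LYP/6-31G(d)//B3LYP-D3(BJ)/def2-SVP, in electronic energy in the gas phase, raises the barrier, counted from the separated molecules, by 15.3 kcal/mol (this shift includes the effect of dropping the dispersion correction). Next comes the same functional family with its dispersion term and a triple-zeta basis: going from B3LYP-D3(BJ)/def2-SVP to B3LYP-D3(BJ)/def2-TZVP//B3LYP-D3(BJ)/def2-SVP, in electronic energy in the gas phase, raises the barrier, counted from the separated molecules, by 3.6 kcal/mol. Then comes a different functional: going from B3LYP-D3(BJ)/def2-SVP to M06-2X/def2-TZVP//B3LYP-D3(BJ)/def2-SVP, in electronic energy in the gas phase, raises the barrier, counted from the separated molecules, by 6.5 kcal/mol.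

What happens to the height when a continuum takes the place of the gas phase, with the geometries still untouched? The first solvent comes in two treatments. Going from the gas phase to a conductor-like polarizable continuum model of acetonitrile at B3LYP-D3(BJ)/def2-SVP, in electronic energy, raises the barrier, counted from the separated molecules, by 1.2 kcal/mol. In its second treatment, going from the gas phase to the SMD (solvation model based on density) continuum model of acetonitrile at B3LYP-D3(BJ)/def2-SVP, in electronic energy, raises the barrier, counted from the separated molecules, by 1.3 kcal/mol. The second solvent also comes in two treatments. Going from the gas phase to a conductor-like polarizable continuum model of toluene at B3LYP-D3(BJ)/def2-SVP, in electronic energy, moves the barrier, counted from the separated molecules, by 0.6 kcal/mol: the two values count as about the same. In its second treatment, going from the gas phase to the SMD (solvation model based on density) continuum model of toluene at B3LYP-D3(BJ)/def2-SVP, in electronic energy, raises the barrier, counted from the separated molecules, by 1.5 kcal/mol.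

Where does the step lead once both new bonds stand and the ring is closed?

The ring closure has a -33.8 kcal/mol reaction energy at ωB97M-V/def2-TZVP//B3LYP-D3(BJ)/def2-SVP in the gas phase, in electronic energy, between the minima at the two ends of the path.

The same closure shows a -26.9 kcal/mol reaction energy at B3LYP-D3(BJ)/def2-SVP in the gas phase, in electronic energy, between the minima at the two ends of the path.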